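`CO[C@H:6]1[CH:5]=[C:3](C=O)[C:7]1=O>>CO/[CH:6]=[CH:5]\[C:3](C=O)=[C:7]=O`

`CO[C@@H:6]1[CH:5]=[C:3](Oc2ccccc2)[C:7]1=O>>CO/[CH:6]=[CH:5]\[C:3](Oc1ccccc1)=[C:7]=O`

The two reactions shown share their class: either one, taken from left to right as drawn, is an electrocyclic ring opening of a cyclobutenone to a vinylketene.

The formyl member and the phenoxy member share one reacting core. On the left-hand side of each stands a four-membered carbocycle made of C3, C5, C6 and C7, with a carbon-carbon double bond between C3 and C5, a carbonyl oxygen on C7 and a methoxy group on C6. On the right-hand side of each stands an open chain that runs from C6 through C5 and C3 to C7, and C7 now ends a ketene unit.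

The change of bonds is the same in both members. C7-C6 breaks, and with it the ring is gone. C5-C6 rises to a double bond. C7-C3 rises to a double bond. C3-C5 drops to a single bond.

The one group that is changed stands on C3. The formyl member has a formyl group there, attached through its carbon, and the phenoxy member has a phenoxy group, attached through its oxygen. C3 is an atom whose bonds change, and the group is bonded directly to it on the left-hand side and on the right-hand side.

Neither the kind of energy nor the medium changes: each number is an electronic reaction energy in the gas phase; both reaction energies are defined alike: the difference between the reactant and the product, each at its lowest located minimum, with the left-hand side subtracted; reaction energies are ranked with their signs, the more negative being the lower, and not ranked at 1.0 kcal/mol or less apart; the same structures, those optimised at B3LYP-D3(BJ)/def2-SVP, are used at both levels.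

At B3LYP-D3(BJ)/def2-SVP the reaction energy of the formyl member is -19.8 kcal/mol and that of the phenoxy member 2.3 kcal/mol, so that the formyl member lies 22.1 kcal/mol lower.

Taken at ωB97M-V/def2-TZVP, the reaction energy is -15.0 kcal/mol in the formyl member's case and 6.1 kcal/mol in the phenoxy member's; the two differ by 21.1 kcal/mol, with the formyl member the lower.

The difference, the phenoxy member's reaction energy less the formyl member's, is itself a reaction energy: that of a formal exchange, the phenoxy member's reaction run forwards and the formyl member's run backwards.

The shifts from B3LYP-D3(BJ)/def2-SVP to ωB97M-V/def2-TZVP are +4.8 kcal/mol (the formyl member) and +3.8 kcal/mol (the phenoxy member); the difference reads +22.1 kcal/mol at B3LYP-D3(BJ)/def2-SVP and +21.1 kcal/mol at ωB97M-V/def2-TZVP and so changes by 1.0 kcal/mol.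

For this class the count runs over 350 pairs, which draw on 307 reactions: one reaction energy shifts by 2.2 kcal/mol and a pair's difference by 0.8 kcal/mol (median sizes); in eight pairs out of ten the difference changes by 1.4 kcal/mol at most; 259 pairs can be ranked at B3LYP-D3(BJ)/def2-SVP, and at ωB97M-V/def2-TZVP the ranking is unchanged in 214, reversed in none and lost, as too close, in 45; that count includes this pair.

If a further pair from the class is to be judged, take the difference at ωB97M-V/def2-TZVP to be its value at B3LYP-D3(BJ)/def2-SVP: within 1.4 kcal/mol of that value eight times out of ten; the ranking is kept in 214 of 259 ranked pairs; for a single reaction energy the median shift is 2.2 kcal/mol, two times the difference's 0.8 kcal/mol or more; agreement between the two settings is counted; the accuracy of either level is a separate matter.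

Carried over unchanged, this pair's difference would be off by 1.0 kcal/mol, within the 1.4 kcal/mol allowed; the formyl member stays the lower member, at B3LYP-D3(BJ)/def2-SVP and at ωB97M-V/def2-TZVP.

How often such an estimate holds was counted on some computed cases of the class; for further cases it may hold less often.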